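What barrier does the step `CCOC[CH2:3][OH:9]>>CCOC[CH:3]=[O:9].[H][H]` have in two kinds of calculation, and what does its class allow for a next step?

This step is classed by the bonds that change in it: a hydrogen-hydrogen bond forms, a carbon-hydrogen bond breaks, a hydrogen-oxygen bond breaks and a carbon-oxygen single bond becomes a double bond; the other members are steps that start from one molecule, taken from two public data sets and computed anew, that share this pattern. The sorting looks at the changing bonds and at which of them share an atom, at nothing beyond in the molecule; the members hold up to 9 non-hydrogen atoms.

The bond to be made is H3-H9, and the bonds to be broken are C3-H3 and O9-H9; C3-O9 rises to a double bond. The reactant is ethoxyethanol, a single molecule with an ether oxygen and a hydroxyl group. Its chain runs from an ethyl group through the ether oxygen and a methylene carbon to C3. C3 is a methylene carbon as well: it bears H3, one further hydrogen, that neighbouring carbon and O9. O9 is the hydroxyl oxygen and bears H9 as its only hydrogen. At the saddle point C3, H3, H9 and O9 form a ring of four atoms. The products are two molecules. Molecular hydrogen is new, made of H3 and H9, and so is the aldehyde group of ethoxyacetaldehyde, where C3 bears one hydrogen and O9 bears none.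

Gas phase, electronic energies, barriers from the minimum at the reactant end of the path; the geometries come from B3LYP-D3(BJ)/def2-SVP. This step's barrier is 89.8 kcal/mol at B3LYP-D3(BJ)/def2-SVP and 91.8 kcal/mol at ωB97M-V/def2-TZVP: it moves by +2.0 kcal/mol. That move has a median of +2.6 kcal/mol in its class (106 steps computed alike) and runs from +1.9 kcal/mol to +5.4 kcal/mol in eight of ten: this step lies inside that span. The class moves by +2.6 kcal/mol in the median, by less than its allowance; on a single step the median may help or not; for a next step computed alike expect the barrier at ωB97M-V/def2-TZVP within 2.8 kcal/mol of its barrier at B3LYP-D3(BJ)/def2-SVP plus the class's median: eight of ten or more of the counted steps lay inside. Left as it stands, this step's 89.8 kcal/mol at B3LYP-D3(BJ)/def2-SVP lies 2.0 kcal/mol from its barrier at ωB97M-V/def2-TZVP; once the median is added the distance is 0.6 kcal/mol (the sum: 92.4 kcal/mol): within the allowance. This step is itself among the 106 steps counted.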